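`C/[CH:3]=[CH:2]/[CH-:6][N+:8](c1c(F)c(F)c(F)c(F)c1F)=[CH2:5]`

Note to self: one step, one saddle point, several numbers for its barrier. Groups come first. C3 carries a methyl group and C5 is a bare methylene end. N8, bonded to C5, carries the pentafluorophenyl group and the formal plus charge. C6, also bonded to N8, has the formal minus charge, and C2 links C6 to C3.

The reaction as drawn: `C/[CH:3]=[CH:2]/[CH-:6][N+:8](c1c(F)c(F)c(F)c(F)c1F)=[CH2:5]>>C[C@@H:3]1[CH2:5][N:8](c2c(F)c(F)c(F)c(F)c2F)[CH:6]=[CH:2]1`.

The step drawn here, read from left to right, is a 1,5-electrocyclisation of a C-vinyl azomethine ylide.

Reading the drawing bond by bond, C5-C3 is the new bond. C6-C2 rises to a double bond, N8-C5 drops to a single bond, and C2-C3 drops to a single bond. The product has a five-membered ring that holds the nitrogen, and the pentafluorophenyl group stays on that nitrogen.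

Two things are open. How high is the barrier to this step? And how does that number move as I go from one kind of energy to the next?

Convention for these notes: unless something else is named, an energy here is an electronic energy at ωB97M-V/def2-TZVP on geometries from B3LYP-D3(BJ)/def2-SVP in the gas phase and a barrier is counted from the reactant at its lowest located minimum. The calculation finds a barrier that comes to 7.9 kcal/mol above the reactant at its lowest located minimum, in electronic energy at ωB97M-V/def2-TZVP//B3LYP-D3(BJ)/def2-SVP in the gas phase.

Now the ladder of energy kinds, keeping the saddle point fixed. Adding zero-point energy leaves a barrier that comes to 7.8 kcal/mol above the reactant at its lowest located minimum, in electronic energy with zero-point energy at ωB97M-V/def2-TZVP//B3LYP-D3(BJ)/def2-SVP in the gas phase. The next rung is enthalpy, where the step has a barrier that comes to 7.1 kcal/mol above the reactant at its lowest located minimum, in enthalpy at ωB97M-V/def2-TZVP//B3LYP-D3(BJ)/def2-SVP in the gas phase.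

The free energy of activation is the difference in Gibbs free energy between the transition state and the reactant, at a stated temperature and standard state.

With every mode treated as harmonic, the step has a barrier that comes to 8.8 kcal/mol above the reactant at its lowest located minimum, in free energy (harmonic, 1 atm) at ωB97M-V/def2-TZVP//B3LYP-D3(BJ)/def2-SVP in the gas phase. What about the low modes? Handling them after Grimme gives a barrier that comes to 8.5 kcal/mol above the reactant at its lowest located minimum, in free energy (low modes after Grimme, 1 atm) at ωB97M-V/def2-TZVP//B3LYP-D3(BJ)/def2-SVP in the gas phase.

And the standard state? Switching it on the harmonic number gives a barrier that comes to 8.8 kcal/mol above the reactant at its lowest located minimum, in free energy (harmonic, 1 M) at ωB97M-V/def2-TZVP//B3LYP-D3(BJ)/def2-SVP in the gas phase. The same switch on the Grimme number gives a barrier that comes to 8.5 kcal/mol above the reactant at its lowest located minimum, in free energy (low modes after Grimme, 1 M) at ωB97M-V/def2-TZVP//B3LYP-D3(BJ)/def2-SVP in the gas phase.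

Where does the step lead, once the ring stands? The smaller basis gives a reaction energy of -44.6 kcal/mol between the minima at the two ends of the path, in electronic energy at B3LYP-D3(BJ)/def2-SVP in the gas phase. The path has a reaction energy of -50.4 kcal/mol between the minima at the two ends of the path, in electronic energy at ωB97M-V/def2-TZVP//B3LYP-D3(BJ)/def2-SVP in the gas phase.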